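`N#C[C:11]1=[C:4](C#N)[C@:1]2(c3ccccc3)[CH:2]=[CH:6][C@H:7]1[CH2:3][CH2:8]2`

Can you walk me through what happens when this bicycle gives up its two-carbon bridge?

Gladly. Let us take it slowly and begin with the drawing. The reactant has two bridgehead carbons, C1 and C7, and three bridges run between them. C1 carries a phenyl group, whereas C7 carries a hydrogen. One bridge is made of C4 and C11, joined by a double bond, and each of these two atoms bears a cyano group. C4 sits on C1, the carbon with the phenyl group, and C11 sits on C7. A second bridge is made of C2 and C6, also joined by a double bond, and these two atoms carry hydrogens and no other group: C2 sits on C1, C6 on C7. The third bridge is the saturated pair of methylene carbons C8 and C3, with C8 bonded to C1 and C3 bonded to C7.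

Written out, the step is `N#C[C:11]1=[C:4](C#N)[C@:1]2(c3ccccc3)[CH:2]=[CH:6][C@H:7]1[CH2:3][CH2:8]2>>N#C[c:11]1[c:4](C#N)[c:1](-c2ccccc2)[cH:2][cH:6][cH:7]1.[CH2:3]=[CH2:8]`. As drawn, from left to right, this step is a retro-Diels-Alder loss of an alkene from a bicyclooctadiene to an arene.

Comparing the two sides, two bonds break, C1-C8 and C7-C3. C3-C8 rises to a double bond and leaves as the alkene. The ring through C1, C2, C6, C7, C11 and C4 becomes the arene ring, with the phenyl group on C1 and the two cyano groups side by side on C4 and C11.

The drawing leaves the energies open, and also where along the path things stand, so now we turn to the calculation. For all that comes, the level is B3LYP-D3(BJ)/def2-SVP in the gas phase and the energies are given in electronic energy, unless something else is named; a barrier is counted from the minimum at the reactant end of the path, and bond orders are Wiberg bond orders in the IAO basis.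

Where does the transition state lie? The transition state lies at 46% of the stretch of the path in which the bonds change. Take the two breaking bonds, C1-C8 and C7-C3, at that saddle point: at 46% of the stretch of the path in which the bonds change the electronic energy at B3LYP-D3(BJ)/def2-SVP in the gas phase is 28.1 kcal/mol above the minimum at the reactant end of the path, with C1-C8 at 2.19 Å (bond order 0.42), C7-C3 at 2.02 Å (0.51).

How far have the bond changes come there? Judged by how far the bond changes have come, the transition state is central.

How high is the barrier? The calculation gives a barrier of 28.1 kcal/mol in electronic energy above the minimum at the reactant end of the path at B3LYP-D3(BJ)/def2-SVP in the gas phase. Beside it stands a barrier of 35.0 kcal/mol in electronic energy above the minimum at the reactant end of the path at ωB97M-V/def2-TZVP//B3LYP-D3(BJ)/def2-SVP in the gas phase. The path runs in one stage.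

Look once more at C1-C8 and C7-C3: at 98% of the stretch of the path in which the bonds change the electronic energy at B3LYP-D3(BJ)/def2-SVP in the gas phase is 8.7 kcal/mol above the minimum at the reactant end of the path, with C1-C8 at 2.63 Å (bond order 0.05), C7-C3 at 2.58 Å (0.06). The point at 98% of that stretch is not the path's end: its energy stands 14.1 kcal/mol above the minimum at the product end of the path. The step as a whole has a reaction energy of -5.4 kcal/mol in electronic energy between the minima at the two ends of the path at B3LYP-D3(BJ)/def2-SVP in the gas phase.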